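`Cc1sc2nccn2c1-c1cc[c:1]([I:4])cc1.[Cu:2]<-1([N:3]2C(CCC2)=O)<-[n]2c(cc(C(C)(C)C)cc2)-c2[n]1ccc(c2)C(C)(C)C`

The bipyridine with its tert-butyl groups, the five-membered lactam ring on N3 and the imidazothiazole with its methyl group all come through this step untouched. That leaves your question: what does it cost Cu2 to enter C1-I4?

Here is the step, an aryl iodide meeting a copper complex: `Cc1sc2nccn2c1-c1cc[c:1]([I:4])cc1.[Cu:2]<-1([N:3]2C(CCC2)=O)<-[n]2c(cc(C(C)(C)C)cc2)-c2[n]1ccc(c2)C(C)(C)C>>[Cu:2]<-1([I:4])([c:1]2ccc(cc2)-c2n3c(sc2C)ncc3)([N:3]2C(CCC2)=O)<-[n]2ccc(C(C)(C)C)cc2-c2[n]1ccc(c2)C(C)(C)C`

What happens here is the cleavage of an aryl-halogen bond at a neutral copper complex, an oxidative addition. As drawn, Cu2-C1 and Cu2-I4 form while C1-I4 breaks. The origin of both geometries and energies is OrbMol v2 (a neural network potential). Read the metal first. In the starting complex Cu2 bears di-tert-butylbipyridine and a deprotonated pyrrolidinone. Arrows in the drawing mark ligands that give both electrons of the bond. On the partner, I4 sits on C1 of a benzene ring, with the imidazothiazole on the para carbon. This is a single step of the cycle, from a complex taken as already formed. At the start the two molecules make up a single complex. The aryl halide is not yet bound to Cu2 at the start, and its approach is part of the climb. The complex was taken as a singlet throughout.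

The forecaster saw the structures, the type of step, the method and a remark on the start, but no number. The forecaster began at the metal, a filled-shell copper centre held by the neutral bipyridine and the anionic lactam nitrogen N3, and judged that the strong amidate donor, helped a little by the tert-butyl groups, pushed charge from the metal into the antibonding orbital of C1-I4. It still reckoned that copper resisted the trivalent state, and it took the step to be clearly uphill and costly. On the aryl side it saw only a weakly withdrawing para heteroaryl group, which gave little activation, while iodide offered the best case among halides through a weak, polarisable C1-I4 bond. It added that charge separation at the saddle point found no outside stabilisation in the gas phase, and that dispersion contact between the arene and the complex at the start raised the barrier a little. For the end it pictured a crowded copper species bearing aryl, iodide, amidate and bipyridine, whose new Cu2-C1 and Cu2-I4 bonds largely, but not fully, repaid the lost C1-I4 bond and the oxidation cost. An uphill step, it concluded, called for a late, three-centred saddle point, with Cu2-C1 almost formed and C1-I4 stretched well beyond its normal length.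

Now to the calculation. OrbMol v2 aims to copy ωB97M-V/def2-TZVPD, and a small network taught at that level on similar steps corrected its electronic energies. Zero-point energy is left out of the electronic energies. Gas-phase electronic energy is meant, counted from the first minimum. The answer to your question is a 29.2 kcal/mol barrier. The start is one located arrangement of the partners, in one conformer, which need not be the lowest. The guess for the barrier, 29.0 kcal/mol, proved 0.2 kcal/mol too low.

Counted from the start, the final form is 24.0 kcal/mol higher. That leaves a return barrier of 5.2 kcal/mol. On end minus start the forecaster gave 13.0 kcal/mol, which is 11.0 kcal/mol too low.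

Now the geometry around the metal. At the transition state Cu2-I4 is 2.54 Å, at the end 2.49 Å. Cu2-N3 is 1.97 Å at the saddle point and 1.90 Å at the end. At the transition state the angle C1-Cu2-I4 is 62°, at the end 86°. The angle N3-Cu2-C1 is 93° at the transition state and 85° at the end.

Last come the two bonds the forecaster singled out. C1-I4 reads 2.40 Å at the saddle point, against 2.09 Å at the start and 3.04 Å at the end. The guess of 2.45 Å for C1-I4 at the saddle proved 0.05 Å too long. Cu2-C1 is 2.06 Å at the transition state and 1.90 Å at the end. The guess of 1.97 Å for Cu2-C1 at the saddle point proved 0.09 Å too short. Copper holds one nitrogen of the chelating ligand only loosely at the end of this step.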